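`C1CC1[C:3]#[N+:4][O-:1].CC/[CH:5]=[CH:2]/C=O>>CC[C@H:5]1[O:1][N:4]=[C:3](C2CC2)[C@@H:2]1C=O`

`C1CC1[C:3]#[N+:4][O-:1].O=C/[CH:2]=[CH:5]/Cl>>O=C[C@@H:2]1[C:3](C2CC2)=[N:4][O:1][C@H:5]1Cl`

The two reactions shown share their class: either one, taken from left to right as drawn, is a 1,3-dipolar cycloaddition of a nitrile oxide to an alkene.

One group separates the two drawings: the ethyl member has an ethyl group on C5, and the chloro member has a chlorine atom on C5. Each left-hand side holds two molecules. The nitrile oxide, present in both members, is `[O-:1][N+:4]#[C:3]C1CC1`: a cyclopropyl ring on C3, a triple bond C3-N4, and O1 on N4, with a positive charge on N4 and a negative charge on O1. Its partner in each member is an alkene with the double bond C2-C5 and an aldehyde group on C2. Each right-hand side holds one molecule, with a five-membered ring of O1, N4, C3, C2 and C5 and no formal charges. Two bonds form: C3-C2 and O1-C5. No pair of bonded atoms comes apart. C2-C5 drops to a single bond, and C3-N4 is a double bond on the right-hand side. The changed group stands directly on C5, an atom whose bonds change. On the left-hand side C5 is an end of the double bond; on the right-hand side it is the ring carbon bonded to O1 and C2.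

Structures are not part of the comparison: reactants and products are those optimised at B3LYP-D3(BJ)/def2-SVP for both levels; gas phase and electronic energy are common to the four reaction energies; right-hand side less left-hand side, taken between the separate, relaxed molecules of the two sides: that is either member's reaction energy; reaction energies are ranked with their signs, the more negative being the lower, and not ranked at 1.0 kcal/mol or less apart.

At B3LYP-D3(BJ)/def2-SVP the reaction energy of the ethyl member is -38.9 kcal/mol and that of the chloro member -40.9 kcal/mol, so that the chloro member lies 2.0 kcal/mol lower.

At B3LYP-D3(BJ)/def2-TZVP the ethyl member shows a reaction energy of -33.7 kcal/mol, the chloro member one of -36.1 kcal/mol; the difference comes to 2.4 kcal/mol, and the lower value belongs to the chloro member.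

On paper, the chloro member's reaction forwards and the ethyl member's backwards add up to an exchange, whose energy is the chloro member's reaction energy less the ethyl member's.

As the level changes, the ethyl member's reaction energy shifts by +5.2 kcal/mol, the chloro member's by +4.8 kcal/mol; that takes the difference from -2.0 kcal/mol to -2.4 kcal/mol: a change of 0.4 kcal/mol.

From 961 reactions of this class 865 pairs were formed and counted: the median sizes are 4.4 kcal/mol for the shift of a reaction energy and 0.5 kcal/mol for the change of a difference; in eight pairs out of ten the change stays at 0.9 kcal/mol or less; for the 624 pairs that can be ranked at B3LYP-D3(BJ)/def2-SVP, the ranking at B3LYP-D3(BJ)/def2-TZVP is the same in 541, reversed in none and too close to call in 83; this pair is part of that count.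

In the case of one more pair from this class, take the difference at B3LYP-D3(BJ)/def2-TZVP to be its value at B3LYP-D3(BJ)/def2-SVP: within 0.9 kcal/mol of that value eight times out of ten; the ranking is kept in 541 of 624 ranked pairs; one reaction energy alone shifts by 4.4 kcal/mol in the median, at least double the 0.5 kcal/mol of a difference; the counts compare one setting with the other and give no verdict on either level.

For this pair the rule is off by 0.4 kcal/mol, a miss within the 0.9 kcal/mol that covers eight pairs in ten; the ranking is the same both times: the chloro member lies lower at B3LYP-D3(BJ)/def2-SVP and at B3LYP-D3(BJ)/def2-TZVP.

How often such an estimate holds was counted on some computed cases of the class; for further cases it may hold less often.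

For steps of this kind the more reliable ωB97M-V/def2-TZVP puts the reaction energy about 12 kcal/mol lower than B3LYP-D3(BJ)/def2-TZVP does.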